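`N(S(c1cc(F)ccc1F)(=O)=O)c1cc(Cl)[cH:9][c:2]([c:8]1[F:10])-[c:5]1[n:3]c(C(C)(C)C)s[c:1]1-[c:6]1nc(N)nc[cH:7]1`, molecule A, opens at a tert-butyl group on a thiazole ring, attached to the ring carbon between sulfur and N3. The same thiazole holds an aminopyrimidine ring, and its carbon C5 leads through the bond C2-C5 to a benzene ring. That benzene ring also carries a chlorine and a sulfonamide nitrogen, whose sulfonyl group continues to a difluorophenyl ring. The origin of structures and energies is OrbMol v2 (a neural network potential). `c1[c:18](-[c:13]2n(CC(Nc3ncc(cc3)-c3ccccc3)=O)n[n:12][c:14]2-[c:15]2[c:17](cnc[cH:16]2)[F:11])cccc1`, molecule B, opens at a terminal phenyl ring on a pyridine ring. The amide nitrogen on that pyridine leads through a carbonyl and a methylene group to a ring nitrogen of a triazole. From the triazole carbon C14, the bond C15-C14 reaches a fluoropyridine ring, whose ring nitrogen stands opposite C15. The step, each time, is a turn around the bond between two aromatic rings, by way of the flat form. Both axes join a carbon of a nitrogen-containing aromatic ring to a fluorine-carrying aromatic ring. The first partner is a thiazole in molecule A and a triazole in molecule B; the second is a benzene in molecule A and a pyridine in molecule B. These molecules differ in more than the groups beside the axis. Of the four atoms beside the axis of molecule A, C9 bears a hydrogen, C8 bears a fluorine, N3 is bare and C1 bears an aryl ring. Going through the plane brings C8 of molecule A past N3 and C9 past C1. The twist about C2-C5 of molecule A goes from about 60° in the first minimum to 1° in the transition state and to about 45° in the second minimum. The torsion angle C8-C2-C5-C1 of molecule A is 179° at the transition state. The group joined through C1-C6 of molecule A turns as well. Where C8 of molecule A passes N3, the nearest approach is F10···N3 at 2.61 Å; on the edge where C9 of molecule A faces C1, the closest contact at the saddle point is H9···C6 at 2.31 Å. In the first minimum the angle C2-C5-N3 of molecule A is 117°, at the saddle point 119°, in the second minimum 119°. The measure is gas-phase electronic energy, from the starting minimum. The passage requires a climb of 7.8 kcal/mol to the saddle point for molecule A. One starting conformer of each molecule was followed. End minus start of molecule A is 0.9 kcal/mol, too little to call one the lower. The potential aims to copy ωB97M-V with def2-TZVPD. Next to the axis of molecule B, C17 bears a fluorine, C16 bears a hydrogen, C13 bears an aryl ring and N12 is bare. In the flat form of molecule B C17 lines up with N12, and C16 with C13. The twist of one ring against the other of molecule B goes from about 45° in the first minimum to 5° in the transition structure and to about 45° in the second minimum. The group joined through C13-C18 of molecule B turns as well. At the saddle point, where C17 of molecule B meets N12, F11···N12 is down to 2.71 Å. The same kind of passage here gives a barrier of 2.0 kcal/mol for molecule B. Each molecule has one located saddle point here, and others may exist. End minus start of molecule B comes to 0.1 kcal/mol, and the two count as level. Which of the axes has the higher barrier? The barrier of molecule A is 5.8 kcal/mol higher than that of molecule B.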